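Notes on what sits around the reacting atoms in `COC(=O)[c:7]1c(=O)o[cH:4][cH:2][cH:8]1.C/[CH:3]=[CH:9]/C>>COC(=O)[C@@:7]12C(=O)O[C@@H:4]([CH:2]=[CH:8]1)[C@H:9](C)[C@H:3]2C`: C7 carries the methyl ester group and is bonded to the lactone carbonyl carbon, while C4 carries one hydrogen and is bonded to the ring oxygen. The step drawn here, read from left to right, is a Diels-Alder reaction of a 2-pyrone with an alkene. The pyrone `COC(=O)[c:7]1[cH:8][cH:2][cH:4]oc1=O` is a six-membered ring of five carbons and one oxygen. C8 and C2 each carry one hydrogen and link C7 to C4, so the reacting diene stretch runs C7, C8, C2, C4. The alkene `C/[CH:3]=[CH:9]/C` is drawn trans: C3 and C9 each carry one methyl group and one hydrogen, with the two methyl groups on opposite sides of the double bond. Two bonds form between the molecules: C7-C3 and C4-C9. C3-C9 drops to a single bond. Inside the pyrone, C7-C8 and C2-C4 each drop to a single bond, and C8-C2 rises to a double bond. The product `COC(=O)[C@:7]12[CH:8]=[CH:2][C@H:4](OC1=O)[C@H:9](C)[C@H:3]2C` is bicyclic, with a new six-membered carbocycle through C7, C8, C2, C4, C9 and C3, bridged between C7 and C4 by the lactone unit. C7 now bears the ester group, the lactone carbonyl carbon, C8 and C3, with no hydrogen on it. C4 bears the ring oxygen, C2, C9 and its hydrogen. C3 and C9 are now bonded to each other by a single bond, and each bears its methyl group and hydrogen. Gas phase, electronic energies, barriers from the separated molecules; the geometries come from B3LYP-D3(BJ)/def2-SVP. This step's barrier reads 14.7 kcal/mol at B3LYP-D3(BJ)/def2-SVP and 19.1 kcal/mol at B3LYP-D3(BJ)/def2-TZVP, a move by +4.4 kcal/mol. The 180 steps of its class computed alike show +4.8 kcal/mol in the median for that change, eight of ten between +4.0 kcal/mol and +6.1 kcal/mol: this step lies inside that span. Take the barrier at B3LYP-D3(BJ)/def2-SVP of a next step computed alike and add the median of its class; the barrier at B3LYP-D3(BJ)/def2-TZVP should lie within 1.3 kcal/mol of that: in the class itself that held for eight of ten or more of the steps. With nothing added this step's barriers at B3LYP-D3(BJ)/def2-SVP and at B3LYP-D3(BJ)/def2-TZVP lie 4.4 kcal/mol apart; the sum with the median, 19.5 kcal/mol, is 0.4 kcal/mol off, within the allowance. This step is itself among the 180 steps counted.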